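`[BH3-:4][NH3+:8].[CH2:1]=[O:5]`

Three hydrogens sit on the boron B4 and three on the neighbouring nitrogen N8 of the amine borane, and two hydrogens sit on the carbonyl carbon C1 of formaldehyde, as drawn in `[BH3-:4][NH3+:8].[CH2:1]=[O:5]>>[BH2:4][NH2:8].[CH3:1][OH:5]`. As drawn, from left to right, this step is a transfer of two hydrogens from an amine borane to a carbonyl group. B4 carries a formal negative charge and N8 a formal positive charge, and C1 is double-bonded to O5. H4 passes from B4 to C1: B4-H4 breaks and H4-C1 forms. H8 passes from N8 to O5: H8-N8 breaks and H8-O5 forms. In `[BH2:4][NH2:8]`, B4 and N8 each bear two hydrogens and no formal charge. C1-O5 drops to a single bond. In `[CH3:1][OH:5]`, methanol, C1 bears three hydrogens and O5 bears the former H8. Nothing was optimised in a solvent model: the gas-phase geometries are kept, and the energy in such a model is computed on them as they are; barriers are told in electronic energy, at B3LYP-D3(BJ)/def2-SVP; barriers are heights above the separated molecules. For this step the calculation gives a barrier of 4.7 kcal/mol in a conductor-like polarizable continuum model of acetonitrile and of 5.3 kcal/mol in the SMD (solvation model based on density) continuum model of acetonitrile: a change of +0.6 kcal/mol. Across the 292 steps counted in this class, a median shift of +1.4 kcal/mol is found, and a span of +1.1 kcal/mol to +1.6 kcal/mol for eight of ten; this step belongs to those counted and lies below that span. For a further step that belongs to this class, to get the barrier in the SMD model of acetonitrile, add 1.4 kcal/mol to the one in the conductor-like model of acetonitrile, the margin being 0.3 kcal/mol, the farthest that the span runs from its median; what the margin covers is the shift's spread among the counted steps, not a model's error. On the present step 4.7 kcal/mol plus 1.4 kcal/mol comes out at 6.1 kcal/mol, beside 5.3 kcal/mol computed in the SMD model of acetonitrile, and that leaves 0.8 kcal/mol, outside the margin; the barrier in the conductor-like model of acetonitrile, left as it is, lies 0.6 kcal/mol from the value computed in the SMD model of acetonitrile: nearer than the rule's estimate.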